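Exam question: follow the step `CCOC(=O)/[CH:1]=[S+:6]/[O-:3].CS[CH:4]=[CH2:2]>>CCOC(=O)[C@H:1]1[S:6][O:3][C@@H:4](SC)[CH2:2]1` from its reactant end to its product end, and state where its transition state lies and in what order its new bonds form.

The ring of atoms in which the bonds change has five members: C1, S6 and O3 come from `CCOC(=O)/C=[S+]/[O-]`, C4 and C2 from `C=CSC`. The step drawn here, read from left to right, is a 1,3-dipolar cycloaddition of a sulfine (a thiocarbonyl oxide) to an alkene. This sulfine has two forms, and this step starts from the one with the larger group on carbon across from the oxygen; its barrier and reaction energy count from that form alone.

In the sulfine, C1 carries a hydrogen and the ester group and is doubly bonded to S6. S6 carries the formal positive charge and is singly bonded to O3, which carries the formal negative charge. In the alkene, C4 carries a hydrogen and the methylthio group, and C2 is the methylene end of the double bond. Two bonds form: C1-C2 joins the carbon of the sulfine to the methylene end, and O3-C4 joins the oxygen to the carbon bearing the methylthio group. C1-S6 drops to a single bond, and C2-C4 drops to a single bond. The drawn product has the ring sequence C1, S6, O3, C4, C2, with the ester group on C1 and the methylthio group on C4, and neither S6 nor O3 bears a formal charge there. The transition state of this step is endo, with the ester carbonyl group s-trans to the C1-S6 double bond.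

For the path, the level is B3LYP-D3(BJ)/def2-SVP in the gas phase, the energies are given in electronic energy and a barrier is counted from the complex of the two partners, unless something else is named. By bond order is meant the Wiberg bond order in the IAO basis, by charge the IAO charge. The pairs to watch are C1-C2 and O3-C4. The point at 2% of the stretch of the path in which the bonds change has an electronic energy at B3LYP-D3(BJ)/def2-SVP in the gas phase of 3.7 kcal/mol above the complex of the two partners, with 2.57 Å for C1-C2 (bond order 0.10), 3.02 Å for O3-C4 (0.03).

Where does the transition state lie? The transition state is reached at 28% of the stretch of the path in which the bonds change. The climb to it comes out as a 10.9 kcal/mol barrier at B3LYP-D3(BJ)/def2-SVP in the gas phase, in electronic energy, above the complex of the two partners. Beside it stands a 16.3 kcal/mol barrier at ωB97M-V/def2-TZVP//B3LYP-D3(BJ)/def2-SVP in the gas phase, in electronic energy, above the complex of the two partners.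

How far have the bond changes come there? Judged by how far the bond changes have come at the transition state, 34% on average (under 40% early, over 60% late), the transition state is early; the per cent of the stretch says where it lies on the way, which is another measure. Which of the two new bonds has come further at that point? At the transition state, O3-C4 is less advanced than C1-C2.

Do the two new bonds form together or one after the other? Along the path O3-C4 lags behind C1-C2. C1-C2 reaches half of its change at 27% of the stretch of the path in which the bonds change, and O3-C4 reaches half of its change at 75% of that stretch. The path runs in two stages through a single transition state, with no minimum between them.

Attention now turns to O3-C4. The point at 74% of the stretch of the path in which the bonds change has an electronic energy at B3LYP-D3(BJ)/def2-SVP in the gas phase of 2.4 kcal/mol above the complex of the two partners, with 1.60 Å for C1-C2 (bond order 0.90), 2.13 Å for O3-C4 (0.47).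

The path goes on beyond the point at 74% of that stretch: the energy there is still 33.1 kcal/mol above the minimum at the product end of the path. For the whole step the calculation gives a -30.7 kcal/mol reaction energy at B3LYP-D3(BJ)/def2-SVP in the gas phase, in electronic energy, between the minima at the two ends of the path.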